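Four bonds have to be made or broken in `COC(=O)c1ncc[c:4](=[O:2])[nH:3]1.[OH2:8]>>COC(=O)c1ncc[c:4]([OH:2])[n:3]1.[OH2:8]`. H3-O8 and O2-H8 form, H3-N3 and O8-H8 break. On the left stands a six-membered ring with two nitrogen atoms, and the methyl ester group sits on the carbon between them. N3 carries H3 and is bonded to C4, and C4 bears O2 as a carbonyl oxygen. The second molecule on the left is water, with O8 bearing H8 and a further hydrogen. On the right, N3 has no hydrogen, O2 bears the former H8, and C4-O2 drops to a single bond. The water molecule there holds the same O8, now with the former H3 in the place of H8. None of the four bonds touches the ester group or the other ring nitrogen. So H3 passes from N3 to O8, and H8 passes from O8 to O2. O8 gives up one hydrogen and takes up another, so the net change in the ring molecule is one hydrogen moved from N3 to O2. As drawn, from left to right, this step is a tautomerisation by a 1,3-proton shift over one relay molecule.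

By bond order is meant the Wiberg bond order in the IAO basis. Throughout, energies are given in electronic energy at B3LYP-D3(BJ)/ma-def2-SVP (with p functions on hydrogen) in a conductor-like polarizable continuum model of water, unless something else is named, and a barrier is counted from the complex of the two partners; the geometries were optimised in that medium too.

Follow the two moving hydrogens from the reactant end, H3 on its way to O8 and H8 on its way to O2, with all four bonds in view. 50% of the way along the stretch of the path in which the bonds change the electronic energy at B3LYP-D3(BJ)/ma-def2-SVP (with p functions on hydrogen) in a conductor-like polarizable continuum model of water lies 14.3 kcal/mol above the complex of the two partners; H3-O8 measures 1.16 Å (bond order 0.48), O2-H8 measures 1.43 Å (0.27), H3-N3 measures 1.39 Å (0.39), O8-H8 measures 1.07 Å (0.59).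

Where does the transition state lie? The transition state comes at 52% of the stretch of the path in which the bonds change.

How high is it? The calculation finds a barrier of 14.4 kcal/mol above the complex of the two partners, in electronic energy at B3LYP-D3(BJ)/ma-def2-SVP (with p functions on hydrogen) in a conductor-like polarizable continuum model of water. Beside it stands a barrier of 15.5 kcal/mol above the complex of the two partners, in electronic energy at ωB97M-V/def2-TZVP//B3LYP-D3(BJ)/ma-def2-SVP (with p functions on hydrogen) in a conductor-like polarizable continuum model of water.

How far have the bonds come there? Early or late is judged here by the bond orders: on average the four forming and breaking bonds have come 48% of their way at the transition state (early under 40%, late over 60%), which makes it central; the place on the way, in per cent of the stretch, is a second measure.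

Do the four bonds change together or one after the other? Along the path O2-H8 and O8-H8 change together. For H8, O2-H8 has made half of its change by 59% of the stretch of the path in which the bonds change, and O8-H8 has made half of its change by 59% of that stretch. For H3, H3-O8 has made half of its change by 47% of that stretch, and H3-N3 has made half of its change by 48% of that stretch. The path runs in one stage.

Which bonds stand further along at the transition state? H3-O8 is further along than O2-H8 at the transition state, and at the transition state, H3-N3 is further along than O2-H8. At the transition state, O8-H8 and O2-H8 are about equally far along.

Then return to H3-N3 and O2-H8, the bond that is lost at N3 and the new bond at O2. 99% of the way along the stretch of the path in which the bonds change the electronic energy at B3LYP-D3(BJ)/ma-def2-SVP (with p functions on hydrogen) in a conductor-like polarizable continuum model of water lies 4.9 kcal/mol above the complex of the two partners; H3-O8 measures 0.99 Å (bond order 0.73), O2-H8 measures 1.01 Å (0.69), H3-N3 measures 1.77 Å (0.13), O8-H8 measures 1.63 Å (0.17). The step as a whole comes with a 4.0 kcal/mol reaction energy between the minima at the two ends of the path, in electronic energy at B3LYP-D3(BJ)/ma-def2-SVP (with p functions on hydrogen) in a conductor-like polarizable continuum model of water.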